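`C[c:8]1[n:9][n:10][cH:1][n:7][n:3]1.CS(=O)(=O)/[CH:11]=[CH:2]/C>>CS(=O)(=O)[C@@H:11]1[C@:8]2(C)[N:9]=[N:10][C@@H:1]([N:7]=[N:3]2)[C@H:2]1C`

`C[c:8]1[n:9][n:10][cH:1][n:7][n:3]1.C/[CH:11]=[CH:2]/C>>C[C@@:8]12[N:9]=[N:10][C@@H:1]([N:7]=[N:3]1)[C@@H:2](C)[C@@H:11]2C`

The two reactions drawn here belong to one class: read from left to right, each is a Diels-Alder reaction of an azine with an alkene or allene.

One group differs between the two drawings: the methylsulfonyl member carries a methylsulfonyl group on C11 of its alkene, and the methyl member carries a methyl group on that same carbon. Everything else is shared. The azine is a six-membered ring of four nitrogens and two carbons, with a methyl group on one ring carbon and a hydrogen on the other. C8 bears that methyl group and C1 bears that hydrogen, and the ring runs C8, N9, N10, C1, N7, N3. The alkene is a trans double bond between C11 and C2, and C2 carries a methyl group in both members. Two bonds form, C8-C11 and C1-C2, and no bond breaks as drawn. C11-C2 drops to a single bond, N3-N7 rises to a double bond, and N9-N10 rises to a double bond. The changed group stands directly on C11, an atom that gains a bond. Each product is a bridged bicycle: C8 and C1 are the bridgeheads, linked by three bridges of two atoms each, N9-N10, N3-N7 and C11-C2.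

Which barrier is the lower is said only for gaps over 1.0 kcal/mol; one set of geometries, from B3LYP-D3(BJ)/def2-SVP, serves both levels; electronic energy and the gas phase apply to every barrier here; the zero of both barriers is the separated molecules.

The methylsulfonyl member's barrier stands at 25.4 kcal/mol and the methyl member's at 21.5 kcal/mol at B3LYP/def2-SVP: the two lie 3.9 kcal/mol apart, and the methyl member has the lower barrier.

The barriers at B3LYP-D3(BJ)/def2-SVP are 11.4 kcal/mol for the methylsulfonyl member and 10.4 kcal/mol for the methyl member: the two lie 1.0 kcal/mol apart, too close to call.

Between B3LYP/def2-SVP and B3LYP-D3(BJ)/def2-SVP the two barriers move by -14.0 kcal/mol (the methylsulfonyl member) and -11.1 kcal/mol (the methyl member); with its sign, as the methyl member's barrier less the methylsulfonyl member's, the gap reads -3.9 kcal/mol and then -1.0 kcal/mol: a move of 2.9 kcal/mol.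

For the 319 pairs counted in this class, which 277 reactions make up, by size, the median move is 10.9 kcal/mol for a barrier and 0.9 kcal/mol for a gap, and eight gaps of ten move by 2.1 kcal/mol or less; 210 of the pairs have a gap that is called at B3LYP/def2-SVP: at B3LYP-D3(BJ)/def2-SVP the order is kept in 143 of these, turned round in 3 and too close to call in 64; this pair is among those counted.

Should a further pair of this class come up, the gap at B3LYP/def2-SVP carries over to B3LYP-D3(BJ)/def2-SVP as it is, within 2.1 kcal/mol in eight cases of ten; the barriers themselves move at least twice as far: 10.9 kcal/mol in the median against 0.9 kcal/mol; what is counted is what the change of level does to a pair's gap, not the error of either level.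

The gap of this pair moves by 2.9 kcal/mol, which lies beyond the 2.1 kcal/mol that covers eight cases of ten; and the order that is called at B3LYP/def2-SVP cannot be called at B3LYP-D3(BJ)/def2-SVP.

How often such an estimate holds was counted on some computed cases of the class; for further cases it may hold less often.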